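Let us put `C/[N:2]=[C:1](C)/[C:4](C)=[CH:7]\O` on the board and read it as drawn. N2 carries a methyl group and is doubly bonded to C1. C1 carries a methyl group of its own and is singly bonded to C4, which has the third methyl group. C4 is doubly bonded to C7, and C7 holds a hydrogen and the hydroxyl group. The four labelled atoms make an open chain with N2 and C7 as its ends. In the product `C[C:4]1=[C:1](C)[N:2](C)[C@H:7]1O` those ends are joined, and C7 has become a tetrahedral carbon. Here is the whole change: `C/[N:2]=[C:1](C)/[C:4](C)=[CH:7]\O>>C[N:2]1[C@@H:7](O)[C:4](C)=[C:1]1C`.

We go through the bonds. C7-N2 forms, and with it a ring of four atoms closes. C4-C7 drops to a single bond. C1-C4 rises to a double bond. C1-N2 drops to a single bond. Nothing breaks outright.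

What would one expect from the drawing alone? The forecaster reasoned that the conjugation of the open chain would be given up while a small ring is built. It thought that neither the methyl groups nor the hydroxyl group would ease the closure, so it expected a costly climb. The forecaster judged that the ring would lie above the open chain in energy, and it inferred that the transition state should look like the ring. It pictured the motion as one twist of the ends with their approach, and it expected no intermediate on the way.

Now we walk along the path. Two conventions come with us: unless something else is named, an energy here is an electronic energy at B3LYP-D3(BJ)/def2-SVP in the gas phase, and a barrier is counted from the minimum at the reactant end of the path, and the bond orders are of Wiberg's kind, in the IAO basis.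

We start near the reactant end and look at the gap between the two chain ends: at 4% of the stretch of the path in which the bonds change the electronic energy at B3LYP-D3(BJ)/def2-SVP in the gas phase is 23.7 kcal/mol above the minimum at the reactant end of the path, with C7-N2 at 2.48 Å (bond order 0.12).

Where does the top of the path lie? The calculation gives a 39.5 kcal/mol barrier in electronic energy above the minimum at the reactant end of the path at B3LYP-D3(BJ)/def2-SVP in the gas phase. Beside it, on the same geometries, the calculation gives a 41.4 kcal/mol barrier in electronic energy above the minimum at the reactant end of the path at ωB97M-V/def2-TZVP//B3LYP-D3(BJ)/def2-SVP in the gas phase. On the height: the blind forecast of 40.0 kcal/mol for the barrier in electronic energy above the minimum at the reactant end of the path at B3LYP-D3(BJ)/def2-SVP in the gas phase came out 0.5 kcal/mol too high, which counts as a hit.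

How far along is the molecule at that top? According to the calculation, the transition state comes at 48% of the stretch of the path in which the bonds change. For the new bond itself, C7-N2 is half changed at 51% of that stretch. On the position: the blind forecast that the transition state would be late does not hold: judged by how far the bond changes have come, the transition state is central.

We go on past the top and look again at the same two atoms, now on the product side: at 75% of the stretch of the path in which the bonds change the electronic energy at B3LYP-D3(BJ)/def2-SVP in the gas phase is 31.6 kcal/mol above the minimum at the reactant end of the path, with C7-N2 at 1.86 Å (bond order 0.71).

What remains is the shape of the whole path, and there the blind forecast that the path would run in one stage holds: the path has a single stage.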